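The bonds that form and break all stand in this one drawing, and we put it on the board before anything else: `O=C(NCC[C:3](c1ccccc1F)=[O:1])Nc1ccc(Br)cn1.[FeH2:9]<-1<-2(<-[NH:8](CC[P:5]1(C)C)CC[P:4]2(C)C)<-[C-]#[O+]>>[FeH+:9]<-1<-2(<-[C-]#[O+])<-[NH:8](CC[P:4]1(C)C)CC[P:5]2(C)C.O=C(NCC[C@H:3](c1ccccc1F)[O-:1])Nc1ccc(Br)cn1`. In the drawing C3-H9a forms while Fe9-H9a breaks. What happens here is the shift of a hydride from a pincer complex of iron to a carbonyl group, as far as the ion pair. Now we read the metal. In the starting complex Fe9 bears carbon monoxide and an amine pincer with two dimethylphosphino arms. Energies and coordinates were computed with a neural network potential named OrbMol v2. Fe9 also holds the hydrides H9b and H9a, and the pincer nitrogen N8 carries H8. The partner is a ketone: C3 holds O1, an ortho-fluorophenyl ring, and a chain that ends in a urea with a bromopyridine ring. In the drawing of the finish, C3 holds the former H9a with a defined configuration, O1 carries a negative charge, and Fe9 carries a positive one.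

The drawing leaves us with questions. Do the ketone and the iron complex meet before the hydride moves? The two molecules make up one complex at the start. Which spin state do we assign to iron? The complex was taken as a singlet throughout. What does H8 do while H9a travels? H8 stays on N8, and at the end it holds O1 in an ion pair, and its own move was not followed. Does H9a part from the iron entirely at the finish? At the end H9a still bridges to Fe9, though no bond is drawn.

We pass to the geometry. Bond lengths at the start and the end are left out, as too few were checked. That leaves one point to read, and we begin with the moving hydride. Fe9-H9a is 1.61 Å at the top, and C3-H9a is 1.73 Å at the top. Next come the carbonyl and its contact with the amine. O1-C3 is 1.24 Å at the top, and O1···H8 reads 1.97 Å at the top. N8-H8 stands at 1.03 Å at the top. We list the iron core in turn. Fe9-H9b is 1.56 Å at the top, and Fe9-N8 measures 2.07 Å at the top. Fe9-P4 is 2.17 Å at the top, and at the top Fe9-P5 is 2.18 Å. OrbMol v2 was fitted to ωB97M-V/def2-TZVPD; a small network trained at this level on similar steps corrected the electronic energies.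

With the structures on the board, we turn to the energies. Values are gas-phase electronic energy, counted from the first minimum. The hydride crosses a 1.3 kcal/mol barrier. The start is one located arrangement of the partners, in one conformer, which need not be the lowest. The ion pair faces 7.7 kcal/mol for the reverse step. The step ends 6.4 kcal/mol below its start. In one direction, forward or back, the barrier is near the method's error. Zero-point energy is left out of the electronic energies, while a hydrogen moves in this step. We stop our walk at this ion pair. Only this one step of the cycle was calculated.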